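Partner A is `[CH:6]#[N+:3][O-:5]`, which bears N3, O5 and C6, and partner B is `COC(=O)[C:4]1=[CH:9]CCCC1=O`, which bears C4 and C9. In partner A the three reacting atoms stand in a row: C6 bears one hydrogen and is drawn with a triple bond to N3, N3 carries the formal positive charge, and O5 the formal negative one. In partner B the reacting atoms are the two carbons of the ring double bond. C9 bears a hydrogen and a ring methylene group. C4 bears no hydrogen; the methyl ester group and the ring ketone carbon are both attached to it. Two new bonds are needed, C6-C9 forms and O5-C4 forms, and with N3 between C6 and O5 a new five-membered ring is fused onto the carbocycle. In the drawn product C4 has four non-hydrogen neighbours.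

From the structures the forecaster mistook C6 for the nucleophilic end of its molecule, which in a nitrile oxide is the oxygen, and reasoned that C9 is the electrophilic carbon of the alkene. The carbon-carbon bond was therefore expected to be the more developed of the two at the saddle point. The forecaster thought that closure by oxygen onto a carbon carrying two acyl groups would trail. For the height of the climb, the forecaster argued that making a quaternary centre should add cost to an addition that would otherwise be easy.

The reacting atoms form a ring of five atoms at the saddle point, and the optimised structure has lengths of 2.07 Å for C6-C9 and 2.47 Å for O5-C4 at the transition state. On the carbon-carbon contact, the forecast of 2.20 Å for C6-C9 was 0.13 Å too long, which counts as a hit. The forecast of 2.55 Å for O5-C4 was 0.08 Å too long, which counts as a hit. How far has each bond come? Here by bond order is meant the Wiberg bond order in the IAO basis, by charge the IAO charge, at B3LYP-D3(BJ)/def2-SVP. On that count C6-C9 has made 37% of its change in bond order at the transition state, while O5-C4 has made 17% of its change in bond order. As to which bond has developed further, the blind forecast that C6-C9 would be further along than O5-C4 at the transition state holds: at the transition state, O5-C4 is less advanced than C6-C9. Followed from one end to the other, the path runs in one stage, and along the path C6-C9 changes before O5-C4.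

Which partner gives electrons? At the saddle point partner A has given up 0.05 e of charge at the transition state, and among the frontier orbitals the gap from the HOMO of partner A to the LUMO of partner B at B3LYP-D3(BJ)/def2-SVP, 5.6 eV, is smaller than the gap from the HOMO of partner B to the LUMO of partner A at B3LYP-D3(BJ)/def2-SVP, 7.1 eV.

Now the energies, with one convention: unless something else is named, an energy here is an electronic energy at ωB97M-V/def2-TZVP on geometries from B3LYP-D3(BJ)/def2-SVP in the gas phase, and a barrier is counted from the complex of the two partners. The climb comes out as a barrier of 21.4 kcal/mol in electronic energy above the complex of the two partners at ωB97M-V/def2-TZVP//B3LYP-D3(BJ)/def2-SVP in the gas phase. Regarding this height, the blind forecast of 14.0 kcal/mol for the barrier in electronic energy above the complex of the two partners at ωB97M-V/def2-TZVP//B3LYP-D3(BJ)/def2-SVP in the gas phase was 7.4 kcal/mol too low. What does it cost to bend each partner into shape? In the calculation, the 16.8 kcal/mol of electronic energy to distort partner A, the 6.6 kcal/mol of electronic energy to distort partner B and the electronic interaction energy of -15.7 kcal/mol between them add up to the barrier of 7.7 kcal/mol in electronic energy above the separated molecules at B3LYP-D3(BJ)/def2-SVP in the gas phase. The step ends with a -36.0 kcal/mol reaction energy in electronic energy between the minima at the two ends of the path at ωB97M-V/def2-TZVP//B3LYP-D3(BJ)/def2-SVP in the gas phase.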